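Student: What happens across this drawn reaction: `c1(nc([c:1]c(OC[CH:3]=[CH2:6])n1)C(C)(C)C)SCC(N1CCCN(CC1)CC(=O)Nc1ccccc1C(C)(C)C)=O>>O1C[CH:3][CH2:6][c:1]2c(C(C)(C)C)nc(nc21)SCC(N1CCN(CCC1)CC(Nc1c(cccc1)C(C)(C)C)=O)=O`?

Tutor: Start with the groups around the reacting atoms. C1 is a ring carbon of the pyrimidine that carries no hydrogen and bears the unpaired electron. One of its ring neighbours holds a tert-butyl group. The other holds the allyloxy group, in which the oxygen is joined to a methylene, the methylene to C3, and C3 by a double bond to the terminal methylene carbon C6. The sulfur-linked side chain stands on the ring carbon between the two nitrogens, and it is drawn the same on both sides.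

Now compare the two sides. C6-C1 forms. C6-C3 drops to a single bond. The unpaired electron sits on C3 in the product, which has a new six-membered ring fused to the pyrimidine. As drawn, the step is a six-membered ring closure by an aryl radical on an allyl group.

So ask two things of the transition state. How far apart are the two carbons of the new bond, and how much has the double bond stretched? The computation finds C6-C1 of length 2.29 Å at the saddle, beside a C6-C3 separation of 1.35 Å at the saddle. For comparison, the reactant has C6-C3 at 1.32 Å at the path's reactant end. The product side shows a C6-C1 length of 1.52 Å at the path's product end, beside C6-C3 at 1.48 Å at the path's end.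

What is the barrier, then? OrbMol v2 (a neural network potential) supplied both energies and geometries. Here, barriers start from the reactant-side minimum, as gas-phase electronic energy. The step has a barrier that comes to 7.6 kcal/mol. And where does it finish? The computation returns a reaction energy of -34.2 kcal/mol between the minima at either end. The path began from one initial conformer. The potential stands in for ωB97M-V/def2-TZVPD.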